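`CC(C)(C1CCC1)[CH:3]=[O+:2][BH3-:4]`

On the carbonyl carbon C3 in `CC(C)(C1CCC1)[CH:3]=[O+:2][BH3-:4]>>CC(C)(C1CCC1)[CH2:3][O:2][BH2:4]` sit one hydrogen and a carbon that bears two methyl groups and a cyclobutyl ring, and the oxygen O2 links C3 to the boron B4, which carries three hydrogens, H4 among them. The step drawn here, read from left to right, is a hydride shift from boron to carbon in the Lewis adduct of a borane and a carbonyl compound. The reactant is a single molecule with formal charges on two neighbouring atoms, positive on O2 and negative on B4, and with a double bond between C3 and O2. The product is a single neutral molecule in which a methylene carbon, C3, is joined through O2 to a boron with two hydrogens. The new bond on the product side is H4-C3, which gives C3 its second hydrogen. The bond gone from the reactant is B4-H4, which leaves B4 with three neighbours, O2 and two hydrogens. C3-O2 drops to a single bond, and the formal charges on O2 and B4 are gone. The geometries come from B3LYP-D3(BJ)/def2-SVP and stay the same at both levels; reaction energies are differences between the reactant and the product, each at its lowest located minimum; all energies are electronic energies in the gas phase. The reaction energy of this step is -39.7 kcal/mol at M06-2X/def2-TZVP, -37.4 kcal/mol at ωB97M-V/def2-TZVP, a shift of +2.3 kcal/mol. For this class (253 counted steps), the median shift is +2.2 kcal/mol and eight of ten fall between +1.8 kcal/mol and +2.6 kcal/mol; among those counted, this step lies inside that span. As to a further step of the class, add 2.2 kcal/mol to the value at M06-2X/def2-TZVP, and the result estimates its reaction energy at ωB97M-V/def2-TZVP; the margin is 0.4 kcal/mol, that span's farthest reach from its median; it is the shift's spread that the margin measures: how near either level comes to the true value is another matter. Worked on this step, -39.7 kcal/mol plus 2.2 kcal/mol makes -37.5 kcal/mol, where ωB97M-V/def2-TZVP gives -37.4 kcal/mol; the difference, 0.1 kcal/mol, is inside the margin.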